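`C[C:2](=[CH2:5])[O:7][CH2:1]/[CH:9]=[CH:6]/c1cc(F)cc(F)c1`

Note to self: one saddle point, several barriers. The ring in which the bonds change holds six atoms, C5, C2, O7, C1, C9 and C6, and the step as drawn is `C[C:2](=[CH2:5])[O:7][CH2:1]/[CH:9]=[CH:6]/c1cc(F)cc(F)c1>>C[C:2]([CH2:5][C@@H:6](c1cc(F)cc(F)c1)[CH:9]=[CH2:1])=[O:7]`. Reading the left side: O7 links C2 to C1. C2 carries a methyl group and the double bond to C5. C1 is a methylene joined to C9, and C9 is double-bonded to C6, which bears the aryl ring with its two fluorine atoms. Going across, C5-C6 forms and O7-C1 breaks. C2-O7 rises to a double bond, and so does C1-C9. C5-C2 drops to a single bond, and C9-C6 does too. As drawn, from left to right, this step is a Claisen-type [3,3]-sigmatropic rearrangement of an allyl vinyl or allyl aryl ether, sulfide or amine. In the calculation these six atoms lie in a chair at the saddle point.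

Open questions: how high is the barrier of this step, which kind of energy does that height belong to, and from which minimum does the count start?

To fix the count, the level is ωB97M-V/def2-TZVP//B3LYP-D3(BJ)/def2-SVP in the gas phase and the energies are given in electronic energy, unless something else is named; a barrier is counted from the reactant at its lowest located minimum. The calculation finds a barrier in electronic energy above the reactant at its lowest located minimum at ωB97M-V/def2-TZVP//B3LYP-D3(BJ)/def2-SVP in the gas phase that comes to 33.0 kcal/mol.

Zero-point energy is the next term, and with it the step has a barrier in electronic energy with zero-point energy above the reactant at its lowest located minimum at ωB97M-V/def2-TZVP//B3LYP-D3(BJ)/def2-SVP in the gas phase that comes to 31.5 kcal/mol. Seen as a shift, going from electronic energy to electronic energy with zero-point energy at B3LYP-D3(BJ)/def2-SVP in the gas phase lowers the barrier, counted from the reactant at its lowest located minimum, by 1.5 kcal/mol.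

Enthalpy comes next: the step shows a barrier in enthalpy above the reactant at its lowest located minimum at ωB97M-V/def2-TZVP//B3LYP-D3(BJ)/def2-SVP in the gas phase that comes to 31.2 kcal/mol. As a shift, going from electronic energy to enthalpy at B3LYP-D3(BJ)/def2-SVP in the gas phase lowers the barrier, counted from the reactant at its lowest located minimum, by 1.8 kcal/mol.

For free energy the harmonic treatment goes first, with a barrier in free energy (harmonic, 1 atm) above the reactant at its lowest located minimum at ωB97M-V/def2-TZVP//B3LYP-D3(BJ)/def2-SVP in the gas phase that comes to 32.8 kcal/mol as its value. As a shift, going from electronic energy to free energy (harmonic, 1 atm) at B3LYP-D3(BJ)/def2-SVP in the gas phase moves the barrier, counted from the reactant at its lowest located minimum, by 0.2 kcal/mol, which counts as about the same.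

Now the low modes. Treating them after Grimme gives a barrier in free energy (low modes after Grimme, 1 atm) above the reactant at its lowest located minimum at ωB97M-V/def2-TZVP//B3LYP-D3(BJ)/def2-SVP in the gas phase that comes to 32.3 kcal/mol. As a shift, going from electronic energy to free energy (low modes after Grimme, 1 atm) at B3LYP-D3(BJ)/def2-SVP in the gas phase moves the barrier, counted from the reactant at its lowest located minimum, by 0.7 kcal/mol, which counts as about the same.

Last comes the standard state. For a dissolved species, the standard state of a free energy is the reference concentration at which that species is taken to stand. On the molar scale, the harmonic treatment gives a barrier in free energy (harmonic, 1 M) above the reactant at its lowest located minimum at ωB97M-V/def2-TZVP//B3LYP-D3(BJ)/def2-SVP in the gas phase that comes to 32.8 kcal/mol. On that same scale, the low modes after Grimme give a barrier in free energy (low modes after Grimme, 1 M) above the reactant at its lowest located minimum at ωB97M-V/def2-TZVP//B3LYP-D3(BJ)/def2-SVP in the gas phase that comes to 32.3 kcal/mol.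

From where is all this counted? So far the zero has been the reactant at its lowest located minimum. The minimum at the reactant end of the path is a starting point of its own, and from it the saddle point stands at a barrier in electronic energy above the minimum at the reactant end of the path at ωB97M-V/def2-TZVP//B3LYP-D3(BJ)/def2-SVP in the gas phase that comes to 28.9 kcal/mol.

Now where the step leads. The path shows a reaction energy of -16.3 kcal/mol in electronic energy between the minima at the two ends of the path at B3LYP-D3(BJ)/def2-SVP in the gas phase. It also shows a reaction energy of -19.0 kcal/mol in electronic energy between the minima at the two ends of the path at ωB97M-V/def2-TZVP//B3LYP-D3(BJ)/def2-SVP in the gas phase.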